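Two bonds define the step `c1coc([C:7]2=[CH:2]CCC[C@@H:4]2[N:9]=[N+:3]=[N-:1])c1>>c1coc([C:7]2=[CH:4]CCC[C@H:2]2[N:1]=[N+:3]=[N-:9])c1`: N1-C2 forms and N9-C4 breaks. In the same step C4-C7 rises to a double bond and C7-C2 drops to a single bond. The six-membered carbocycle stays intact, and the ring of five atoms, with its oxygen, stays on C7 throughout. C7 is bonded to both C2 and C4 in both drawings. The three nitrogens form one chain, N9, N3 and N1, with N3 in the middle, and the reactant holds that chain on C4 through N9, whereas the product holds it on C2 through N1.

As drawn, from left to right, this step is a [3,3]-sigmatropic shift of an allylic azide (Winstein rearrangement). The two sides of this step are mirror images of one molecule, which a drawing without stereo marks does not show: the step is degenerate.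

Three questions stand open. How high is the barrier of this one saddle point? From which starting point is it counted? How far does the figure move when the geometries stay and the energy method changes, and when a continuum model surrounds the molecule?

The level is ωB97M-V/def2-TZVP//B3LYP-D3(BJ)/def2-SVP in the gas phase and the energies are given in electronic energy, unless something else is named; a barrier is counted from the reactant at its lowest located minimum. For this saddle point the calculation finds a barrier in electronic energy above the reactant at its lowest located minimum at ωB97M-V/def2-TZVP//B3LYP-D3(BJ)/def2-SVP in the gas phase that comes to 26.6 kcal/mol. The reactant here is a single molecule, so the question of separated partners falls away. The path through the saddle point ends in a minimum of its own on the reactant side, and that minimum offers a second starting point. Counted from it, the same saddle point has a barrier in electronic energy above the minimum at the reactant end of the path at ωB97M-V/def2-TZVP//B3LYP-D3(BJ)/def2-SVP in the gas phase that comes to 26.4 kcal/mol.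

The next question concerns the method of the energy. One set of structures can carry several energies. Keeping the structures of the saddle point and of the minima on both sides as B3LYP-D3(BJ)/def2-SVP gave them, the barrier in electronic energy above the reactant at its lowest located minimum in the gas phase is 24.5 kcal/mol at B3LYP-D3(BJ)/def2-SVP, 22.4 kcal/mol at B3LYP-D3(BJ)/def2-TZVP, 27.6 kcal/mol at M06-2X/def2-TZVP, 28.1 kcal/mol at ωB97X-D/6-311+G(d,p) and 26.6 kcal/mol at ωB97M-V/def2-TZVP. Each of these figures can also be set against the level that produced the geometries. With the functional kept, in electronic energy in the gas phase, the change from B3LYP-D3(BJ)/def2-SVP to B3LYP-D3(BJ)/def2-TZVP//B3LYP-D3(BJ)/def2-SVP lowers the barrier, counted from the reactant at its lowest located minimum, by 2.1 kcal/mol. With another functional, in electronic energy in the gas phase, the change from B3LYP-D3(BJ)/def2-SVP to M06-2X/def2-TZVP//B3LYP-D3(BJ)/def2-SVP raises the barrier, counted from the reactant at its lowest located minimum, by 3.1 kcal/mol. With a third functional and another basis set, in electronic energy in the gas phase, the change from B3LYP-D3(BJ)/def2-SVP to ωB97X-D/6-311+G(d,p)//B3LYP-D3(BJ)/def2-SVP raises the barrier, counted from the reactant at its lowest located minimum, by 3.6 kcal/mol.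

The medium around the molecule comes last, and three treatments are at hand. In the first, going from the gas phase to a conductor-like polarizable continuum model of acetonitrile at B3LYP-D3(BJ)/def2-SVP, in electronic energy, lowers the barrier, counted from the reactant at its lowest located minimum, by 1.9 kcal/mol. In the second, going from the gas phase to the SMD (solvation model based on density) continuum model of acetonitrile at B3LYP-D3(BJ)/def2-SVP, in electronic energy, lowers the barrier, counted from the reactant at its lowest located minimum, by 2.2 kcal/mol. In the third, going from the gas phase to the SMD (solvation model based on density) continuum model of toluene at B3LYP-D3(BJ)/def2-SVP, in electronic energy, lowers the barrier, counted from the reactant at its lowest located minimum, by 1.2 kcal/mol.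

Where does the step lead? The path closes with a reaction energy of -1.8 kcal/mol in electronic energy between the minima at the two ends of the path at B3LYP-D3(BJ)/def2-SVP in the gas phase. The step has a reaction energy of -1.6 kcal/mol in electronic energy between the minima at the two ends of the path at ωB97M-V/def2-TZVP//B3LYP-D3(BJ)/def2-SVP in the gas phase.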